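I start with what the forecaster had in front of it: the structures, the bonds that change, the level, the medium and the question. It had no computed energy and no computed length. I am going to walk the same road, so I begin with the drawing.

The step drawn here, read from left to right, is a 1,3-dipolar cycloaddition of a nitrile ylide to an alkene.

Partner A is `[CH:1]#[N+:7][CH2-:9]`, which bears C1, N7 and C9, and partner B is `[CH2:2]=[CH:6]SC`, which bears C2 and C6.

I read partner A atom by atom. C1 carries one hydrogen and stands in a triple bond to N7. N7 carries the formal plus charge. C9 carries the formal minus charge. Now partner B. A methylthio group stands on C6, and C2 is the methylene end of the double bond. Two bonds form, C1-C6 and C9-C2. The product is a five-membered ring with the methylthio group on it. That settles the drawing, and I move on to the reasoning.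

The forecaster reasoned that partner A was strongly nucleophilic, with its high-lying occupied orbital concentrated on C9, but that last premise is probably mistaken, since in a simple nitrile ylide this orbital is usually larger on the nitrile carbon, C1. On that premise it expected C9 to lead the attack on C2, the less substituted alkene carbon. It expected C1-C6 to lag behind. The forecaster thought the methylthio group on C6 would push electron density into the alkene. It thought an electron-poor alkene would be a better match for a nucleophilic dipole. The forecaster judged partner B a reasonable partner and no ideal one. It expected a barrier between that of an unactivated alkene and that of an electron-poor one.

Then came the geometry. The forecaster expected C9-C2 to be well formed at the transition state. It expected C1-C6 to stay long because the sulfur substituent would stabilise developing charge at C6. It expected a strongly exothermic step from a high-energy dipole, two new sigma bonds and a stable ring. The forecaster concluded that the transition state should be early.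

That gives me four items to test: one barrier, two lengths and one position. I take them one at a time, and I begin with the energies.

Energies are given in electronic energy at ωB97M-V/def2-TZVP//B3LYP-D3(BJ)/def2-SVP in the gas phase, unless something else is named, and a barrier is counted from the complex of the two partners.

I want the overall energy of the step before anything else. The step carries a reaction energy in electronic energy between the minima at the two ends of the path at ωB97M-V/def2-TZVP//B3LYP-D3(BJ)/def2-SVP in the gas phase that comes to -72.1 kcal/mol.

Next I take the climb apart. Each partner pays to reach its shape at the saddle point, and I compare the two bills. The electronic distortion energy of partner B at B3LYP-D3(BJ)/def2-SVP in the gas phase, 5.0 kcal/mol, is smaller than that of partner A, 12.5 kcal/mol.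

Then I set the bills against what the partners get back from each other. The 12.5 kcal/mol of electronic energy to distort partner A, the 5.0 kcal/mol of electronic energy to distort partner B and the electronic interaction energy of -10.2 kcal/mol between them add up to the barrier of 7.3 kcal/mol in electronic energy above the separated molecules at B3LYP-D3(BJ)/def2-SVP in the gas phase.

Now I turn to the barrier from the complex, the first item on my list. The calculation arrives at a barrier of 13.0 kcal/mol in electronic energy above the complex of the two partners at ωB97M-V/def2-TZVP//B3LYP-D3(BJ)/def2-SVP in the gas phase.

The blind forecast of 11.0 kcal/mol for the barrier in electronic energy above the complex of the two partners at ωB97M-V/def2-TZVP//B3LYP-D3(BJ)/def2-SVP in the gas phase was 2.0 kcal/mol too low, which counts as a hit.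

That item is closed, and I go to the geometry. I start with C1-C6. The target for this bond is a C1-C6 distance of 1.51 Å at the product end of the path. The optimised structure has a C1-C6 distance of 2.40 Å at the transition state.

The forecast of 2.70 Å for C1-C6 was 0.30 Å too long.

Now the other new bond. The target for C9-C2 is a C9-C2 distance of 1.55 Å at the product end of the path. The same optimised structure has a C9-C2 distance of 2.44 Å at the transition state.

The forecast of 2.20 Å for C9-C2 was 0.24 Å too short.

Lengths alone leave one question open: how far have the bonds come? I need bond orders for that. Charges are IAO charges and bond orders are Wiberg bond orders in the IAO basis, at B3LYP-D3(BJ)/def2-SVP.

The two new bonds show a bond order of 0.25 for C1-C6 at the transition state and a bond order of 0.27 for C9-C2. The two forming bonds have made 26% of their change in bond order on average. C9-C2 and C1-C6 are about equally far along at the transition state.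

Going by the drawing, C1-N7 steps down from a triple to a double bond and C6-C2 from a double to a single bond, while N7-C9 stays single and falls only in computed order. I check the last two bonds as well. They stand at a bond order of 1.65 for C6-C2 at the transition state and a bond order of 1.44 for N7-C9.

Charge moves between the partners too. Partner A has given up 0.07 e of charge at the transition state, and partner B has taken up 0.07 e of charge at the transition state.

One more look along the path. The path has a single stage.

That leaves the last item on my list, the position of the saddle point on the path. The blind forecast that the transition state would be early holds: the transition state is early.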